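`CO[c:1]1[cH:6][cH:8]oc(=O)[cH:7]1.C[C:5]#[C:2]Br>>CO[C:1]1=[CH:6][C@@H:8]2OC(=O)[C@H:7]1[C:2](Br)=[C:5]2C`

`CO[c:1]1[cH:6][cH:8]oc(=O)[cH:7]1.CS[C:2]#[C:5]C>>CO[C:1]1=[CH:6][C@H:8]2OC(=O)[C@@H:7]1[C:2](SC)=[C:5]2C`

Read from left to right, both reactions drawn here are of one class: each is a Diels-Alder reaction of a 2-pyrone with an alkyne.

One thing differs between the two drawings: the bromo member carries a bromine atom on C2 of the alkyne, and the methylthio member carries a methylthio group on that same carbon. The other alkyne carbon, C5, bears a methyl group in both. The diene is the same molecule in both members: a pyrone, a six-membered ring with one ring oxygen, a ring carbonyl and a methoxy group. The methoxy group stands on C1, C7 lies between C1 and the carbonyl carbon, and C8 is bonded to the ring oxygen. Two bonds form, C7-C2 and C8-C5, and no bond breaks as drawn. Within the pyrone, C7-C1 and C6-C8 drop to single bonds and C1-C6 rises to a double bond, while the triple bond C2-C5 ends up as a double bond. The changed group thus sits directly on an atom that gains a bond. Each product is a bridged lactone: a new six-membered carbon ring spanned by an oxygen and a carbonyl. The methoxy group stays on one ring double bond, and the other ring double bond carries the methyl group and either the bromine atom or the methylthio group.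

The numbers compared are barriers at B3LYP-D3(BJ)/def2-SVP in the gas phase; the geometries come from B3LYP-D3(BJ)/def2-SVP for both kinds of energy, the harmonic frequencies from the same level; no lower barrier is named where the two lie within 1.0 kcal/mol; the two barriers have the same kind of zero: the separated molecules; 298.15 K and 1 atm, ideal gas, are the conditions of the free energies; two freely moving molecules have become one body at the saddle point, which trades translation and rotation for vibration, and the free energy counts this trade where the electronic energy does not.

For the bromo member the barrier in electronic energy is 23.2 kcal/mol, for the methylthio member it is 22.1 kcal/mol: the methylthio member has the lower barrier, by 1.1 kcal/mol.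

The barriers in free energy are 36.0 kcal/mol for the bromo member and 37.3 kcal/mol for the methylthio member, a gap of 1.3 kcal/mol with the bromo member as the lower.

Between electronic energy and free energy the two barriers move by +12.8 kcal/mol (the bromo member) and +15.2 kcal/mol (the methylthio member); taken as the methylthio member's barrier less the bromo member's, the gap is -1.1 kcal/mol in electronic energy and +1.3 kcal/mol in free energy, a move of 2.4 kcal/mol.

Across 533 counted pairs of 315 reactions in this class, the median size of a barrier's move is 13.3 kcal/mol, that of a gap's move 0.6 kcal/mol; 1.9 kcal/mol or less is the move of eight gaps in ten; counted over the 344 pairs whose gap is called in electronic energy: the same order in free energy in 265, the other order in 4, too close to call in 75; the count takes in this pair too.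

When a further pair of the class is taken up, the gap in electronic energy carries over to free energy as it is, within 1.9 kcal/mol in eight cases of ten; a single barrier is another matter: its median move, 13.3 kcal/mol, is at least twice the gap's, 0.6 kcal/mol; the 1.9 kcal/mol comes from the spread of the gaps' moves and says nothing of the error of the harmonic treatment.

This pair's own move of the gap, 2.4 kcal/mol, lies beyond the 1.9 kcal/mol that covers eight cases of ten; the pair's order turns: the methylthio member has the lower barrier in electronic energy, the bromo member in free energy.

How often such an estimate holds was counted on some computed cases of the class; for further cases it may hold less often.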